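I start by looking at what sits on the reacting atoms in `C[C:3](=O)[O:6]/[C:9](C)=[CH:8]\[C:1](c1ccco1)=[O:7]>>C[C:3](=O)[O:7]/[C:1](c1ccco1)=[CH:8]\[C:9](C)=[O:6]`. C3 is the carbonyl carbon of an acetyl group, and in the reactant that group sits on O6. O6 is attached to C9. C9 also carries a methyl group and has a double bond to C8. C8 carries one hydrogen and is joined to C1. C1 carries the furan ring and has a double bond to O7.

Now the bonds. O7-C3 forms and O6-C3 breaks. C1-C8 rises to a double bond, and C9-O6 rises to a double bond. O7-C1 drops to a single bond, and C8-C9 drops to a single bond. The acetyl group ends up on O7, and the furan ring stays on C1.

As drawn, from left to right, this step is a 1,5-shift of an acyl group between the two oxygens of an enol ester of a 1,3-dicarbonyl compound.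

I have three questions. How high is the barrier at the level of the geometry? What do other levels give on the same structures? How far does each of those barriers lie from the first one?

I take the saddle point and the minima on both sides as optimised at B3LYP-D3(BJ)/def2-SVP in gas phase. Every other level is a single point on those structures. The level is B3LYP-D3(BJ)/def2-SVP in the gas phase and the energies are given in electronic energy, unless something else is named; a barrier is counted from the reactant at its lowest located minimum.

I begin with the geometry's own level, where the step has a 12.5 kcal/mol barrier in electronic energy above the reactant at its lowest located minimum at B3LYP-D3(BJ)/def2-SVP in the gas phase. I go through the other names one at a time. The first single point gives a 12.1 kcal/mol barrier in electronic energy above the reactant at its lowest located minimum at B3LYP/6-31G(d)//B3LYP-D3(BJ)/def2-SVP in the gas phase. I keep that basis set and change the functional's name, and the step has a 12.0 kcal/mol barrier in electronic energy above the reactant at its lowest located minimum at B3LYP-D3(BJ)/6-31G(d)//B3LYP-D3(BJ)/def2-SVP in the gas phase. Then I change the basis set, and the calculation gives a 12.3 kcal/mol barrier in electronic energy above the reactant at its lowest located minimum at B3LYP-D3(BJ)/def2-TZVP//B3LYP-D3(BJ)/def2-SVP in the gas phase.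

What about the two sides of the step? The geometry's own level gives a 0.1 kcal/mol reaction energy in electronic energy between the separate, relaxed molecules of the two sides at B3LYP-D3(BJ)/def2-SVP in the gas phase. The first single point gives a 0.4 kcal/mol reaction energy in electronic energy between the separate, relaxed molecules of the two sides at B3LYP/6-31G(d)//B3LYP-D3(BJ)/def2-SVP in the gas phase. The second comes to a 0.1 kcal/mol reaction energy in electronic energy between the separate, relaxed molecules of the two sides at B3LYP-D3(BJ)/6-31G(d)//B3LYP-D3(BJ)/def2-SVP in the gas phase. The third comes to a -0.2 kcal/mol reaction energy in electronic energy between the separate, relaxed molecules of the two sides at B3LYP-D3(BJ)/def2-TZVP//B3LYP-D3(BJ)/def2-SVP in the gas phase.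

Now I return to the barrier and take the shifts in the same order. For the first single point, in electronic energy in the gas phase, the change from B3LYP-D3(BJ)/def2-SVP to B3LYP/6-31G(d)//B3LYP-D3(BJ)/def2-SVP moves the barrier, counted from the reactant at its lowest located minimum, by 0.4 kcal/mol, which counts as about the same. For the second, in electronic energy in the gas phase, the change from B3LYP-D3(BJ)/def2-SVP to B3LYP-D3(BJ)/6-31G(d)//B3LYP-D3(BJ)/def2-SVP moves the barrier, counted from the reactant at its lowest located minimum, by 0.4 kcal/mol, which counts as about the same. For the third, in electronic energy in the gas phase, the change from B3LYP-D3(BJ)/def2-SVP to B3LYP-D3(BJ)/def2-TZVP//B3LYP-D3(BJ)/def2-SVP moves the barrier, counted from the reactant at its lowest located minimum, by 0.2 kcal/mol, which counts as about the same.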